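The question is which bonds change in `O[CH:6]([OH:1])[CH2:3]C[CH:8]=[O:9]>>O[CH:6]=[O:1].C1[CH:8]([OH:9])[CH2:3]1`, what barrier the step has in two kinds of calculation on one set of geometries, and what carries over to a next step of its kind. The reactant `[O:9]=[CH:8]C[CH2:3][CH:6](O)[OH:1]` is an open chain of four carbons: C6 at one end bears two hydroxyl groups and a hydrogen, and C8 at the other end is an aldehyde carbon, double-bonded to O9. The steps of one class all share one pattern of changing bonds between the same elements; in this step a carbon-carbon bond forms, a hydrogen-oxygen bond forms, a carbon-carbon bond breaks, a hydrogen-oxygen bond breaks, a carbon-oxygen single bond becomes a double bond and a carbon-oxygen double bond becomes a single bond; the members are steps that start from one molecule, taken from two public data sets and computed anew. Of a structure only the changing bonds, and which of them have an atom in common, decide on membership; 10 non-hydrogen atoms is the largest member's size. Next to C6 stands the methylene carbon C3, and an unlabelled methylene carbon joins C3 to C8. O1-H1 breaks and O9-H1 forms, so H1 passes from a hydroxyl group on C6 to the aldehyde oxygen. C6-C3 breaks and C3-C8 forms, so C3 leaves C6 and binds the aldehyde carbon. C6-O1 rises to a double bond and C8-O9 drops to a single bond. At the saddle point the reacting atoms C6, O1, H1, O9, C8 and C3 form a ring of six atoms. The products are formic acid `[O:1]=[CH:6]O` and cyclopropanol `[OH:9][CH:8]1C[CH2:3]1`, whose new three-membered ring holds C3, C8 and the unlabelled methylene carbon, with C8 now bearing the hydroxyl group O9-H1. Counted from the minimum at the reactant end of the path: electronic energies, gas phase, geometries from B3LYP-D3(BJ)/def2-SVP throughout. This step's barrier reads 63.5 kcal/mol at B3LYP/def2-SVP and 62.7 kcal/mol at B3LYP-D3(BJ)/def2-SVP, a move by -0.8 kcal/mol. The class's own record, 178 steps computed alike: a median move of -0.9 kcal/mol, eight of ten from -1.9 kcal/mol to 0.0 kcal/mol: this step lies inside that span. The class moves by -0.9 kcal/mol in the median, by less than its allowance; on a single step the median may help or not; what carries over to a next step computed alike is the barrier at B3LYP/def2-SVP plus the class's median, with an allowance of 1.0 kcal/mol, as an estimate of the barrier at B3LYP-D3(BJ)/def2-SVP: in the class itself that held for eight of ten or more of the steps. 0.8 kcal/mol is this step's miss with nothing added, 0.1 kcal/mol its miss with the median added (63.5 kcal/mol gives 62.6 kcal/mol, against 62.7 kcal/mol at B3LYP-D3(BJ)/def2-SVP); the second is within the allowance. The 178 steps counted include this step.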